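The drawing comes first: `[CH:3]#[N+:6][NH-:8].N#Cc1cccc([C:2]#[CH:4])c1>>N#Cc1cccc(-[c:2]2[nH:8][n:6][cH:3][cH:4]2)c1`. The alkyne carbon C2 carries the aryl ring, and that ring has a cyano group in the meta position. C4, the other alkyne carbon, carries a hydrogen. On the other partner, C3 carries a hydrogen and is triply bonded to N6, the nitrogen with the positive charge. N8, bonded to N6, carries a hydrogen and the negative charge. Comparing the two sides, two bonds form, C3-C4 and N8-C2, and a ring of five atoms closes. The product has the aryl ring on C2, and C2 is bonded to N8, which still carries its hydrogen.

The step drawn here, read from left to right, is a 1,3-dipolar cycloaddition of a nitrile imine to an alkyne.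

Anyone planning this step has two plain questions. How high is the barrier? And how much does that number depend on the level used?

The saddle point and the minima on both sides were optimised at B3LYP-D3(BJ)/def2-SVP in the gas phase. At the saddle point the reacting atoms form a ring of five atoms. Every other level below is a single point on those structures.

Unless something else is named, an energy here is an electronic energy at B3LYP-D3(BJ)/def2-SVP in the gas phase and a barrier is counted from the separated molecules. The calculation puts the step at a barrier of 4.5 kcal/mol above the separated molecules, in electronic energy at B3LYP-D3(BJ)/def2-SVP in the gas phase. For the whole reaction it gives a reaction energy of -110.5 kcal/mol between the separate, relaxed molecules of the two sides, in electronic energy at B3LYP-D3(BJ)/def2-SVP in the gas phase.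

The first change takes off the dispersion term and keeps the basis set. The step now comes out at a barrier of 9.6 kcal/mol above the separated molecules, in electronic energy at B3LYP/def2-SVP//B3LYP-D3(BJ)/def2-SVP in the gas phase. The whole reaction stands at a reaction energy of -105.2 kcal/mol between the separate, relaxed molecules of the two sides, in electronic energy at B3LYP/def2-SVP//B3LYP-D3(BJ)/def2-SVP in the gas phase. The dispersion term gets its own entry: at B3LYP-D3(BJ)/def2-SVP, in electronic energy, the D3(BJ) dispersion term lowers the barrier, counted from the separated molecules, by 5.1 kcal/mol.

Now put the dispersion term back and change the basis set. What comes out is a barrier of 3.4 kcal/mol above the separated molecules, in electronic energy at B3LYP-D3(BJ)/6-31G(d)//B3LYP-D3(BJ)/def2-SVP in the gas phase. The reaction figure is a reaction energy of -111.1 kcal/mol between the separate, relaxed molecules of the two sides, in electronic energy at B3LYP-D3(BJ)/6-31G(d)//B3LYP-D3(BJ)/def2-SVP in the gas phase. In electronic energy in the gas phase, the change from B3LYP-D3(BJ)/def2-SVP to B3LYP-D3(BJ)/6-31G(d)//B3LYP-D3(BJ)/def2-SVP lowers the barrier, counted from the separated molecules, by 1.1 kcal/mol.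

Next, return to the original basis set and change the functional. The calculation now has a barrier of 3.8 kcal/mol above the separated molecules, in electronic energy at PBE0-D3(BJ)/def2-SVP//B3LYP-D3(BJ)/def2-SVP in the gas phase. For the reaction, the result is a reaction energy of -121.5 kcal/mol between the separate, relaxed molecules of the two sides, in electronic energy at PBE0-D3(BJ)/def2-SVP//B3LYP-D3(BJ)/def2-SVP in the gas phase. In electronic energy in the gas phase, the change from B3LYP-D3(BJ)/def2-SVP to PBE0-D3(BJ)/def2-SVP//B3LYP-D3(BJ)/def2-SVP moves the barrier, counted from the separated molecules, by 0.7 kcal/mol: the two values count as about the same.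

Two levels remain, each with its own functional and its own basis set. The first of them gives a barrier of 7.8 kcal/mol above the separated molecules, in electronic energy at ωB97M-V/def2-TZVP//B3LYP-D3(BJ)/def2-SVP in the gas phase. Its reaction figure is a reaction energy of -111.4 kcal/mol between the separate, relaxed molecules of the two sides, in electronic energy at ωB97M-V/def2-TZVP//B3LYP-D3(BJ)/def2-SVP in the gas phase. In electronic energy in the gas phase, the change from B3LYP-D3(BJ)/def2-SVP to ωB97M-V/def2-TZVP//B3LYP-D3(BJ)/def2-SVP raises the barrier, counted from the separated molecules, by 3.3 kcal/mol.

The second of them gives a barrier of 8.1 kcal/mol above the separated molecules, in electronic energy at ωB97X-D/6-311+G(d,p)//B3LYP-D3(BJ)/def2-SVP in the gas phase. Its reaction figure is a reaction energy of -112.2 kcal/mol between the separate, relaxed molecules of the two sides, in electronic energy at ωB97X-D/6-311+G(d,p)//B3LYP-D3(BJ)/def2-SVP in the gas phase. In electronic energy in the gas phase, the change from B3LYP-D3(BJ)/def2-SVP to ωB97X-D/6-311+G(d,p)//B3LYP-D3(BJ)/def2-SVP raises the barrier, counted from the separated molecules, by 3.6 kcal/mol.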